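Which bonds have to be made and broken in `C[CH2:6][S:8][S@@:2](C)=[O:7]>>C[CH:6]=[S:8].C[S:2][OH:7]`, and what does the calculation give for its barrier? As drawn, from left to right, this step is a syn elimination of a thiosulfinate over five centres, giving a thiocarbonyl compound and a sulfenic acid. H6-O7 has to form, and H6-C6 and S8-S2 have to break. The reactant `C[CH2:6][S:8][S@@:2](C)=[O:7]` has an ethyl group on S8, and S8 is joined to S2, which carries a methyl group and the doubly bonded O7 and is a stereocentre as drawn. C6 is the methylene carbon of that ethyl group: it bears H6, a second hydrogen and a methyl group, and it is bonded to S8. At the saddle point the reacting atoms H6, C6, S8, S2 and O7 form a ring of five atoms. In `C[CH:6]=[S:8]`, C6-S8 rises to a double bond and C6 bears one hydrogen. In `C[S:2][OH:7]`, S2-O7 drops to a single bond and O7 bears the former H6. One level throughout, B3LYP-D3(BJ)/def2-SVP, gas phase, geometries and harmonic frequencies included; in this class one molecule passes through the saddle point; each barrier is taken from the reactant at its lowest located minimum. A barrier with zero-point energy is the electronic barrier plus the change in the energy that vibrations retain at absolute zero. In electronic energy the barrier is 16.6 kcal/mol, with zero-point energy 12.9 kcal/mol: this step's correction comes to -3.7 kcal/mol. Counted over 32 of the class's steps, the correction has a median of -3.6 kcal/mol; the middle four fifths reach from -3.7 kcal/mol to -3.3 kcal/mol; the step told here lies at the lower end of that range. Taking 3.6 kcal/mol off the electronic barrier of each of these steps gave the one with zero-point energy to within 0.3 kcal/mol in at least four cases in five: the margin to keep. 16.6 kcal/mol less 3.6 kcal/mol leaves 13.0 kcal/mol; computed: 12.9 kcal/mol; the gap, 0.1 kcal/mol, lies inside the margin. The def2-SVP basis is too small for the bonds of oxidised sulfur. On the same geometries the more reliable ωB97M-V/def2-TZVP gives this step an electronic barrier of 27.9 kcal/mol.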